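The bonds to be made and broken can be read by their atom labels from the step as drawn: `COC(=O)c1cccc([C:5]#[N+:7][S-:9])c1.[CH2:8]=[CH2:3]>>COC(=O)c1cccc([C:5]2=[N:7][S:9][CH2:3][CH2:8]2)c1`. The step drawn here, read from left to right, is a 1,3-dipolar cycloaddition of a nitrile sulfide to an alkene.

What stands on the left? Two molecules. The first is an aromatic methyl ester whose ring carries a chain of three atoms, C5, N7 and S9. C5 is triple-bonded to N7, N7 bears a formal positive charge, and S9, at the end of the chain, bears a formal negative charge. The second molecule is ethene, with C8 double-bonded to C3.

What stands on the right? One molecule, in which C5, N7, S9, C3 and C8 make up a five-membered ring. Neither N7 nor S9 bears a formal charge there.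

Which bonds are new? Two bonds form. C5-C8 joins the chain's carbon to one end of ethene, and S9-C3 joins the sulfur to the other end, closing the ring.

Which bonds are gone? No pair of bonded atoms comes apart as drawn. C8-C3 drops to a single bond. C5-N7, drawn triple on the left, is drawn double on the right.

What sits at the reacting atoms? C5 bears the aromatic ring, and the ester group stands meta to C5 on that ring. S9 carries no substituent. C8 and C3 each bear two hydrogens, and only their labels tell them apart.

The class is one in which two molecules become one; each reaction energy is the difference between the separate, relaxed molecules of the two sides: what the product side has, less what the reactant side has; a single level serves throughout, B3LYP-D3(BJ)/def2-SVP in the gas phase, for geometries and harmonic frequencies too. This step has an electronic reaction energy of -46.9 kcal/mol; with zero-point energy it stands at -42.5 kcal/mol: a correction of +4.4 kcal/mol. Every vibration keeps some energy even at absolute zero, its zero-point energy; one molecule made from two has more vibrations than the two had together. Taking every class together, over 22,029 computed steps in which two molecules become one, none larger than 28 non-hydrogen atoms, the corrections have their median at +4.5 kcal/mol; +3.4 kcal/mol to +5.6 kcal/mol holds four in five; so a step of no known class is estimated by its electronic reaction energy plus 4.5 kcal/mol, with 1.1 kcal/mol as the margin. That margin comes from the classes counted, most of them cycloadditions, and holds less often outside them. +3.8 kcal/mol is the median correction of 792 counted steps of this one class; four in five of them lie from +3.3 kcal/mol to +4.6 kcal/mol; the step told here stands inside that range. To estimate the reaction energy with zero-point energy of a further step of this class, add 3.8 kcal/mol to its electronic reaction energy and allow 0.8 kcal/mol (how far that range reaches from its median); both margins are on the correction between the two kinds of energy, neither on the level's own error. For this step the count of molecules alone leads to -42.4 kcal/mol, the calculation to -42.5 kcal/mol: a gap of 0.1 kcal/mol, inside the count's margin of 1.1 kcal/mol. The class's rule, worked likewise: -46.9 kcal/mol plus 3.8 kcal/mol gives -43.1 kcal/mol, 0.6 kcal/mol from the computed -42.5 kcal/mol, inside the class's margin of 0.8 kcal/mol; on this step the rule by the count of molecules is the closer of the two. On the same geometries the more reliable ωB97M-V/def2-TZVP gives this step an electronic reaction energy of -54.3 kcal/mol.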